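Start with the groups as drawn. The diene `[CH2:6]=[CH:8][C:4](=[CH2:9])C#N` carries a cyano group on C4, one of its two inner carbons; C8 next to it bears only hydrogen, and both ends, C6 and C9, are plain methylene carbons. The alkene partner `[CH2:7]=[C:5](C)[N+](=O)[O-]` has a methyl group and a nitro group on the same carbon, C5, while C7 is an unsubstituted methylene end. In the product `C[C@@:5]1([N+](=O)[O-])[CH2:7][CH2:6][CH:8]=[C:4](C#N)[CH2:9]1` a ring of six carbons has closed, and C5 has become a carbon with four different neighbours that holds both the methyl and the nitro group.

The bookkeeping is read off the drawing. C6-C7 forms and C9-C5 forms. C6-C8, C4-C9 and C7-C5 each drop to a single bond. C8-C4 rises to a double bond, which leaves the cyano group on an alkene carbon of the new ring. C9, the diene end beside the cyano-bearing carbon, is the one that joins the substituted C5. At the saddle point the reacting atoms form a ring of six atoms, and the arrangement located is the exo one.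

How high is the barrier for this step, and how much does the number depend on the level that is asked? Before any energy, the convention: barriers are counted from the separated molecules; unless something else is named they are given in electronic energy, in the gas phase, at B3LYP-D3(BJ)/def2-SVP. The saddle point and the minima on both sides were optimised at that level, and every other level is a single point on those same structures.

For the climb itself, on the geometries optimised at B3LYP-D3(BJ)/def2-SVP, the saddle point's and those of the minima on both sides, the barrier in electronic energy above the separated molecules in the gas phase comes to 10.4 kcal/mol at B3LYP-D3(BJ)/def2-SVP, 20.3 kcal/mol at B3LYP/def2-SVP, 9.8 kcal/mol at B3LYP-D3(BJ)/6-31G(d), 8.8 kcal/mol at PBE0-D3(BJ)/def2-SVP and 18.2 kcal/mol at ωB97X-D/def2-TZVP.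

What does the step give back once the ring is closed? At the geometry's own level the result is a reaction energy in electronic energy between the separate, relaxed molecules of the two sides at B3LYP-D3(BJ)/def2-SVP in the gas phase that comes to -50.4 kcal/mol. With the same name minus its correction term comes a reaction energy in electronic energy between the separate, relaxed molecules of the two sides at B3LYP/def2-SVP//B3LYP-D3(BJ)/def2-SVP in the gas phase that comes to -41.9 kcal/mol. Changing only the basis set yields a reaction energy in electronic energy between the separate, relaxed molecules of the two sides at B3LYP-D3(BJ)/6-31G(d)//B3LYP-D3(BJ)/def2-SVP in the gas phase that comes to -49.8 kcal/mol. Next in line stands a reaction energy in electronic energy between the separate, relaxed molecules of the two sides at PBE0-D3(BJ)/def2-SVP//B3LYP-D3(BJ)/def2-SVP in the gas phase that comes to -60.5 kcal/mol. The remaining single point delivers a reaction energy in electronic energy between the separate, relaxed molecules of the two sides at ωB97X-D/def2-TZVP//B3LYP-D3(BJ)/def2-SVP in the gas phase that comes to -50.2 kcal/mol.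

Now the differences in the barrier against the geometry's own level, in the same order. In electronic energy in the gas phase, the change from B3LYP-D3(BJ)/def2-SVP to B3LYP/def2-SVP//B3LYP-D3(BJ)/def2-SVP raises the barrier, counted from the separated molecules, by 10.0 kcal/mol. In electronic energy in the gas phase, the change from B3LYP-D3(BJ)/def2-SVP to B3LYP-D3(BJ)/6-31G(d)//B3LYP-D3(BJ)/def2-SVP moves the barrier, counted from the separated molecules, by 0.6 kcal/mol, which counts as about the same. In electronic energy in the gas phase, the change from B3LYP-D3(BJ)/def2-SVP to PBE0-D3(BJ)/def2-SVP//B3LYP-D3(BJ)/def2-SVP lowers the barrier, counted from the separated molecules, by 1.6 kcal/mol. In electronic energy in the gas phase, the change from B3LYP-D3(BJ)/def2-SVP to ωB97X-D/def2-TZVP//B3LYP-D3(BJ)/def2-SVP raises the barrier, counted from the separated molecules, by 7.8 kcal/mol.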